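Start with what the two paths share, since nothing further can be asked until that is clear. The same two molecules go in on either path: `[CH2:8]=[O+:4][O-:3]` and `C[C:5](C)=[CH2:6]`. One is a chain of three heavy atoms: C8 is doubly bonded to O4, O4 bears the formal positive charge, and O3 at the far end bears the formal negative one. The other has C5 with two methyl groups, doubly bonded to the methylene carbon C6. The open ends of the chain are C8 and O3, and each must find a carbon of that double bond. Whichever way the chain lies, C8-O4 drops to a single bond, and C5-C6 drops to a single bond as well. Either way the product is a five-membered ring holding two bonded oxygens.

The fork lies in which end goes where. One path is drawn as `[CH2:8]=[O+:4][O-:3].C[C:5](C)=[CH2:6]>>C[C:5]1(C)[O:3][O:4][CH2:8][CH2:6]1`: C8-C6 forms, O3-C5 forms, the substituted carbon ends up at oxygen, and the product is `CC1(C)CCOO1`. The other is drawn as `[CH2:8]=[O+:4][O-:3].C[C:5](C)=[CH2:6]>>C[C:5]1(C)[CH2:8][O:4][O:3][CH2:6]1`: C8-C5 forms, O3-C6 forms, the substituted carbon ends up at carbon, and the product is `CC1(C)COOC1`.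

A careful reader wants three things settled, one at a time. How far apart are the reacting atoms at each transition state, and how much of each new bond exists there? What is the barrier on each path? And what can be said about the two transition states beyond their barriers?

Take the substituted carbon at oxygen path. The optimised structure has lengths of 2.48 Å for C8-C6 and 2.58 Å for O3-C5 at the transition state of the substituted carbon at oxygen path. Distances alone leave open how much bonding is present at such a separation, and a second measure is needed. The bond orders are of Wiberg's kind, in the IAO basis, at B3LYP-D3(BJ)/def2-SVP. By that measure, C8-C6 has covered 17% of the way to its product bond order at the transition state of the substituted carbon at oxygen path, and O3-C5 has covered 12% of the way to its product bond order.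

Now the same two questions for the substituted carbon at carbon path, where C8 and O3 have exchanged their partners. The calculation has lengths of 2.39 Å for C8-C5 and 2.41 Å for O3-C6 at the transition state of the substituted carbon at carbon path. As for the bond orders, C8-C5 has covered 22% of the way to its product bond order, and O3-C6 has covered 20% of the way to its product bond order.

Geometry tells where the atoms stand and gives no height. What is the barrier on each path? Unless something else is named, an energy here is an electronic energy at ωB97M-V/def2-TZVP on geometries from B3LYP-D3(BJ)/def2-SVP in the gas phase, and a barrier is counted from the separated molecules. On that footing, from the substituted carbon at carbon path to the substituted carbon at oxygen path the barrier in electronic energy above the separated molecules at ωB97M-V/def2-TZVP//B3LYP-D3(BJ)/def2-SVP in the gas phase goes down by 4.5 kcal/mol, from 0.4 kcal/mol to -4.1 kcal/mol. With both barriers in hand, the substituted carbon at oxygen path is favoured over the substituted carbon at carbon path, of the paths computed.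

What, then, can be said of the two transition states themselves? Their position along the path is one thing to check: the transition state is early in both paths. The balance between the new bonds is another, and for one path the calculation settles it: C8-C5 and O3-C6 are about equally far along at the transition state of the substituted carbon at carbon path.

A sceptic also looks at the far end of each path, at the rings themselves. What does each product come to, measured against the molecules that went in? The reaction energy in electronic energy between the separate, relaxed molecules of the two sides at ωB97M-V/def2-TZVP//B3LYP-D3(BJ)/def2-SVP in the gas phase on the substituted carbon at oxygen path, -73.4 kcal/mol, is lower than that on the substituted carbon at carbon path, -68.6 kcal/mol. One check remains, a second pair of barriers for the reader to set beside the first: the barrier in electronic energy above the separated molecules at B3LYP-D3(BJ)/def2-SVP in the gas phase on the substituted carbon at oxygen path, -6.9 kcal/mol, is lower than that on the substituted carbon at carbon path, -3.0 kcal/mol.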